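`c1ccc(/[CH:3]=[CH:9]\[CH2:1][N:8]=[N+:6]=[N-:2])nc1`

The question is how replacing the tert-butyl group on C3 of this azide by a 2-pyridyl group alters the shift of the azide from C1 to C3. The two substrates differ in that one group and in nothing else: `[N-]=[N+]=NC/C=C\c1ccccn1` carries the 2-pyridyl group, and `CC(C)(C)/C=C\CN=[N+]=[N-]` carries the tert-butyl group. The 2-pyridyl group is attached through the ring carbon next to the ring nitrogen, and the tert-butyl group through a carbon bearing three methyl groups.

The step, drawn for the 2-pyridyl member, is `c1ccc(/[CH:3]=[CH:9]\[CH2:1][N:8]=[N+:6]=[N-:2])nc1>>c1ccc([C@@H:3]([N:2]=[N+:6]=[N-:8])[CH:9]=[CH2:1])nc1`. Both reactants hold the azide on C1 through N8, with N6 in the middle of the azide and N2 at its free end. A double bond joins C9 and C3 at the other end of the three-carbon chain. N2-C3 forms and N8-C1 breaks in the same step, while C1-C9 rises to a double bond and C9-C3 drops to a single bond. Reactant and product are isomers. The varied group stands on C3, an atom that gains a bond.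

This leaves three questions. How high is the barrier in each member? How far has each of the two bonds come at the transition state? Where does each step end?

Throughout, read every energy as electronic energy at ωB97M-V/def2-TZVP on geometries from B3LYP-D3(BJ)/def2-SVP in the gas phase unless the sentence names something else, and every barrier as measured from the reactant at its lowest located minimum. In the calculation, from the tert-butyl member to the 2-pyridyl member the barrier in electronic energy above the reactant at its lowest located minimum at ωB97M-V/def2-TZVP//B3LYP-D3(BJ)/def2-SVP in the gas phase goes up by 2.0 kcal/mol, from 26.4 kcal/mol to 28.4 kcal/mol.

Now the two transition states. Here, the bond orders are of Wiberg's kind, in the IAO basis and the charges are IAO charges, at B3LYP-D3(BJ)/def2-SVP. C3 carries the group, and the bond it gains is N2-C3. For this bond and for the charges on the azide ends and C1, the two members are about the same in the share of its change in bond order that N2-C3 has made, the charge on N2, the charge on N8 and the charge on C1, all at the transition state. At the changed atom itself, the optimised structures have C3 with a charge of -0.04 e at the transition state of the 2-pyridyl member and C3 with a charge of -0.02 e at the transition state of the tert-butyl member.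

The bond to ask about next is the one that breaks, N8-C1, at the other end of the chain. Here the members part: the share of its change in bond order that N8-C1 has made at the transition state of the tert-butyl member, 61%, is smaller than that at the transition state of the 2-pyridyl member, 68%. Setting the two bonds of each member side by side, at the transition state of the 2-pyridyl member, N8-C1 is further along than N2-C3, and at the transition state of the tert-butyl member, N2-C3 is less advanced than N8-C1. As for its place on the path, the transition state is central in both members.

The step ends with the azide on C3 and a terminal double bond, in `C=C[C@H](N=[N+]=[N-])c1ccccn1` and in `C=C[C@H](N=[N+]=[N-])C(C)(C)C`. In the computed energies, the reaction energy in electronic energy between the reactant and the product, each at its lowest located minimum at ωB97M-V/def2-TZVP//B3LYP-D3(BJ)/def2-SVP in the gas phase for the 2-pyridyl member, 2.1 kcal/mol, is higher than that for the tert-butyl member, -4.3 kcal/mol.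

Read from the energies of the geometry calculation itself, the barrier in electronic energy above the reactant at its lowest located minimum at B3LYP-D3(BJ)/def2-SVP in the gas phase for the 2-pyridyl member, 26.5 kcal/mol, is higher than that for the tert-butyl member, 24.3 kcal/mol.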